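`COC(=O)CC[C:1](=[O:7])[CH2:2][SiH3:8]>>COC(=O)CC[C:1]([O:7][SiH3:8])=[CH2:2]`

`CC(C)CC[C:1](=[O:7])[CH2:2][SiH3:8]>>CC(C)CC[C:1]([O:7][SiH3:8])=[CH2:2]`

The two reactions drawn here belong to one class: read from left to right, each is a 1,3-shift of a silyl group from carbon to oxygen.

What stays the same in both the (methoxycarbonyl)methyl member and the isobutyl member: the reacting core. Each molecule is a ketone. Its carbonyl carbon C1 holds the oxygen O7 and is bonded to the methylene carbon C2, and C2 carries the silyl group, with silicon Si8 bearing three hydrogens. Note the bond changes once, for both members: Si8-O7 forms and Si8-C2 breaks. C2-C1 rises to a double bond and C1-O7 drops to a single bond.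

The one change sits in the chain on the other side of C1. That chain begins with a methylene carbon, present in both members, and the changed group hangs on this methylene. In the (methoxycarbonyl)methyl member, the group is a methylene carrying a methyl ester. In the isobutyl member, it is a methylene carrying a carbon with two methyl groups. Position to remember: the group is attached to no reacting atom, and one methylene stands between it and C1.

Each product is a silyl enol ether, with C2 as a terminal methylene and the silyl group on O7. The chain on C1 is drawn unchanged, including the ester of the (methoxycarbonyl)methyl member.

Gaps of 1.0 kcal/mol or less are left uncalled; every barrier below is an electronic energy in the gas phase; a barrier means, for both members, the height above the reactant at its lowest located minimum; the energies at both levels rest on the geometries optimised at B3LYP-D3(BJ)/def2-SVP.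

At M06-2X/def2-TZVP, the (methoxycarbonyl)methyl member has a barrier of 28.5 kcal/mol and the isobutyl member one of 29.6 kcal/mol; the (methoxycarbonyl)methyl member's is the lower by 1.1 kcal/mol.

At ωB97M-V/def2-TZVP one finds a barrier of 28.1 kcal/mol for the (methoxycarbonyl)methyl member and of 28.9 kcal/mol for the isobutyl member; with 0.8 kcal/mol between the two, the barriers are too close to call.

The change from M06-2X/def2-TZVP to ωB97M-V/def2-TZVP moves the (methoxycarbonyl)methyl member's barrier by -0.4 kcal/mol and the isobutyl member's by -0.7 kcal/mol: the gap (the isobutyl member's barrier less the (methoxycarbonyl)methyl member's) goes from +1.1 kcal/mol to +0.8 kcal/mol and so moves by 0.3 kcal/mol.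

Over 196 counted pairs, made of 185 reactions of this class, a barrier's move has a median size of 0.6 kcal/mol, a gap's move one of 0.2 kcal/mol, and eight of ten gaps move by no more than 0.5 kcal/mol; of the 126 pairs whose gap is called at M06-2X/def2-TZVP, the order is kept at ωB97M-V/def2-TZVP by 118, turned round by none and too close to call for 8; this pair is among those counted.

With a further pair of the class in view, take the gap at M06-2X/def2-TZVP as the estimate of the gap at ωB97M-V/def2-TZVP, usually to within 0.5 kcal/mol; the barriers themselves move at least twice as far: 0.6 kcal/mol in the median against 0.2 kcal/mol; these numbers leave aside how near either level comes to the truth.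

This pair's gap moves by 0.3 kcal/mol, within the 0.5 kcal/mol that eight of ten keep; the order of the two is called at M06-2X/def2-TZVP and too close to call at ωB97M-V/def2-TZVP.

How often such an estimate holds was counted on some computed cases of the class; for further cases it may hold less often.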